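In the step `O=[C:8]([CH:3]=[N+:4]=[N-:6])[CH2:1]CC(F)F>>[N:6]#[N:4].O=[C:8]=[CH:3][CH2:1]CC(F)F`, where does the transition state lie, and do the bonds change together or one after the other?

C1-C3 forms, while C1-C8 and C3-N4 break: one bond is made and two are lost. Alongside these, C8-C3 rises to a double bond and N4-N6 rises to a triple bond.

The step drawn here, read from left to right, is a Wolff rearrangement.

To see what this asks of the atoms, read the reactant `[N-:6]=[N+:4]=[CH:3][C:8](=O)[CH2:1]CC(F)F`. C8 is the carbonyl carbon, bonded to its oxygen, to C1 and to C3. C3 carries one hydrogen and the chain of two nitrogens, with a formal positive charge on N4 and a formal negative charge on N6. C1 is a methylene carbon, joined through one further methylene group to a difluoromethyl group. On the right of the arrow stand `N#N` and `O=[C:8]=[CH:3][CH2:1]CC(F)F`. In the second of these, C8 is bonded to the oxygen and to C3 only, and C1 is bonded to C3. The nitrogen pair has left the carbon skeleton as a molecule of its own, and the methylene carbon C1 has changed its partner from C8 to C3.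

Three events have to be placed on one path: the departure of N4 from C3, the departure of C1 from C8, and the arrival of C1 at C3. Do they share one stage, or does the path pass through an intermediate? Does any of them move ahead of the others? How high is the pass that the molecule has to cross, and how far have the bonds come when it stands there?

The level is B3LYP-D3(BJ)/def2-SVP in the gas phase and the energies are given in electronic energy, unless something else is named; a barrier is counted from the minimum at the reactant end of the path. The bond orders are of Wiberg's kind, in the IAO basis.

The shape of the path comes first: the path has a single stage. The climb from `[N-]=[N+]=CC(=O)CCC(F)F` to the transition state comes out as a 45.1 kcal/mol barrier in electronic energy above the minimum at the reactant end of the path at B3LYP-D3(BJ)/def2-SVP in the gas phase. Beside it stands a 34.9 kcal/mol barrier in electronic energy above the minimum at the reactant end of the path at ωB97M-V/def2-TZVP//B3LYP-D3(BJ)/def2-SVP in the gas phase.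

Where on the path does this pass stand? The transition state lies at 40% of the stretch of the path in which the bonds change, and judged by how far the bond changes have come, the transition state is central. Which bond has moved on furthest there? At the transition state, C3-N4 is further along than C1-C3, and at the transition state, C3-N4 is further along than C1-C8.

What to look at in the molecule next is the gap between C3 and N4, the gap between C1 and C3, and the length of C1-C8. At 51% of the stretch of the path in which the bonds change the electronic energy at B3LYP-D3(BJ)/def2-SVP in the gas phase is 43.9 kcal/mol above the minimum at the reactant end of the path, with C1-C3 at 2.09 Å (bond order 0.31), C1-C8 at 1.66 Å (0.67), C3-N4 at 2.40 Å (0.09).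

As for the sequence of the changes, along the path C1-C3 lags behind C3-N4, and along the path C3-N4 changes before C1-C8. Mapped onto the path, C3-N4 reaches half of its change at 18% of the stretch of the path in which the bonds change, C1-C3 reaches half of its change at 64% of that stretch, and C1-C8 reaches half of its change at 62% of that stretch.

There remains the question of how much of C1-C8 is left and how C1-C3 stands. At 99% of the stretch of the path in which the bonds change the electronic energy at B3LYP-D3(BJ)/def2-SVP in the gas phase is 2.0 kcal/mol below the minimum at the reactant end of the path, with C1-C3 at 1.57 Å (bond order 0.91), C1-C8 at 2.14 Å (0.09), C3-N4 at 2.94 Å (0.00). At 99% of that stretch the path is not yet at its end: the energy there lies 19.8 kcal/mol above the minimum at the product end of the path. The step has a reaction energy of -21.8 kcal/mol in electronic energy between the minima at the two ends of the path at B3LYP-D3(BJ)/def2-SVP in the gas phase. With the geometries unchanged, a better level, ωB97M-V/def2-TZVP, gives this step a reaction energy of -32.0 kcal/mol.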